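`[CuH:4]<-1(<-[C]2N(c3c(cc(cc3C)C)C)CCN2c2c(cc(C)cc2C)C)<-[CH2:2]=[CH:3]1CN1c2cccn2S(N(Cc2ccccc2)C1=O)(=O)=O`

Begin with what stays the same on both sides of the step. The fused ring system comes through untouched, with its sulfonyl group, its carbonyl group and the benzyl group on its nitrogen, and the methylene link still ties that ring system to C3. C2 also stays bonded to C3. Now look at the whole step.

`[CuH:4]<-1(<-[C]2N(c3c(cc(cc3C)C)C)CCN2c2c(cc(C)cc2C)C)<-[CH2:2]=[CH:3]1CN1c2cccn2S(N(Cc2ccccc2)C1=O)(=O)=O>>[Cu:4](<-[C]1N(CCN1c1c(cc(C)cc1C)C)c1c(C)cc(cc1C)C)[CH2:2][CH2:3]CN1C(=O)N(S(n2cccc12)(=O)=O)Cc1ccccc1`

The drawing shows an insertion of an alkene into a copper-hydrogen bond that leaves copper on the end carbon. What sits on the metal? At the start Cu4 carries a dimesityl imidazolidinylidene carbene. Cu4 also holds H4 and the alkene, which lies side-on through C2 and C3. C2 is the terminal methylene carbon, and C3 is the inner carbon, the one that carries the link to the ring system. In the end structure, Cu4 is bonded to C2 as an alkyl copper. Which bonds change as drawn? In the drawing C3-H4 forms while Cu4-H4 and Cu4-C3 break.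

Keep the origin of the figures in mind as you read on. OrbMol v2 (a neural network potential) produced both energies and geometries; the potential was trained to reproduce ωB97M-V/def2-TZVPD, and a small network, taught at that level on copper hydride insertions that leave copper on the inner carbon and on like steps at other metals, but on none that leave copper on the end carbon, corrected both geometries and energies.

Now for what the drawing leaves open. Which way round does the alkene add? The drawing set the direction of addition, the calculation did not choose it, and the direction with Cu4 on C3 is not covered here. Does the hydride have another target in this molecule? Whether the hydride would take another group of the molecule first was not examined. Which spin state applies? The complex was computed as a singlet throughout.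

Take the shape next, starting with the bonds on the metal. Cu4-H4 is 1.56 Å in the first minimum and 1.62 Å at the saddle, and Cu4-C3 is 2.02 Å in the first minimum and 2.03 Å in the transition state. Then turn to the alkene itself. C3-C2 is 1.38 Å in the first minimum and 1.44 Å at the transition state. How far along is the new bond? At the saddle point C3-H4 stands at 1.58 Å. What about the second minimum? Bond lengths at the end are not given, as too few were checked.

What is the barrier? Numbers mean gas-phase electronic energy, counted from the first minimum. The step takes a climb of 14.3 kcal/mol to the saddle point. The path started from one starting conformer. Where does the step end up? The end lies 22.7 kcal/mol below the start. Zero-point energy is left out of the electronic energies, while a hydrogen moves in this step.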